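In `C[O:6][C:7](C)(C=O)[CH:9]=[CH2:5]>>C[O:6][CH2:5]/[CH:9]=[C:7](/C)C=O`, C7 carries four different groups: the methoxy oxygen O6, a methyl group, a formyl group and a vinyl group, attached through C9, whose terminal methylene carbon is C5. In this step, as in every member of its class, a carbon-oxygen bond forms, a carbon-oxygen bond breaks, a carbon-carbon single bond becomes a double bond and a carbon-carbon double bond becomes a single bond; the members are steps that start from one molecule, all from two public data sets and recomputed here. The sorting looks at the changing bonds and at which of them share an atom, at nothing beyond in the molecule; the members hold up to 10 non-hydrogen atoms. Both molecules are neutral, open-chain isomers. The reactant is a methyl ether whose oxygen O6 is bonded to a quaternary carbon, C7, which bears no hydrogen and has the formyl carbon on one side and the alkene carbon C9 on the other. C9 bears one hydrogen and C5 two, and these two carbons form the only carbon-carbon double bond of the reactant. The methoxy group changes carbon across the three-atom chain C7, C9, C5: C7-O6 breaks and C5-O6 forms. C5-C9 drops to a single bond and C7-C9 rises to a double bond. At the saddle point the reacting atoms O6, C5, C9 and C7 form a ring of four atoms. The product is an ether at the methylene carbon C5, and its new alkene carbon C7 bears the methyl and formyl groups, with the methyl group drawn trans to C5. Geometries from B3LYP-D3(BJ)/def2-SVP; on them electronic energies in the gas phase, barriers from the minimum at the reactant end of the path. This step's barrier reads 69.4 kcal/mol at M06-2X/def2-TZVP and 64.4 kcal/mol at ωB97M-V/def2-TZVP, a move by -5.0 kcal/mol. That move has a median of -3.6 kcal/mol in its class (302 steps computed alike) and runs from -4.7 kcal/mol to -2.9 kcal/mol in eight of ten: this step lies under the lower end of that span. An estimate for a next step of the class computed alike: its barrier at M06-2X/def2-TZVP and the class's median on top, 1.1 kcal/mol either way, for the barrier at ωB97M-V/def2-TZVP; eight of ten or more of the counted steps bear that out. With nothing added this step's barriers at M06-2X/def2-TZVP and at ωB97M-V/def2-TZVP lie 5.0 kcal/mol apart; the sum with the median, 65.8 kcal/mol, is 1.4 kcal/mol off, outside the allowance. This step belongs to the 302 steps counted.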